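`CC(=O)OC[C:2]1=[CH:8][C@H:4](C)[S:6](=O)(=O)[CH2:9]1>>CC(=O)OC[C:2](/[CH:8]=[CH:4]/C)=[CH2:9].O=[S:6]=O`

`C[C@H:4]1[CH:8]=[C:2](c2ccco2)[CH2:9][S:6]1(=O)=O>>C/[CH:4]=[CH:8]/[C:2](c1ccco1)=[CH2:9].O=[S:6]=O`

The two reactions drawn here belong to one class: read from left to right, each is a cheletropic loss of sulfur dioxide from a 3-sulfolene to a diene.

Same in both the acetoxymethyl member and the 2-furyl member: the reactant is a five-membered ring of four carbons and one sulfur, and the sulfur carries two oxygens. Going round the ring by labels, S6 is bonded to C4 and C9, C4 to C8, C8 to C2 by the ring's double bond, and C2 to C9. C4 bears a methyl group and one hydrogen and is a stereocentre; C9 is a methylene carbon. Two bonds break, C4-S6 and C9-S6. In the carbon chain that remains, C4-C8 rises to a double bond, C2-C9 rises to a double bond, and C8-C2 drops to a single bond.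

The one group changed is the one on C2: acetoxymethyl in the acetoxymethyl member, 2-furyl in the 2-furyl member. C2 keeps its neighbours and sits next to C9, one of the two carbons bonded to S6; C4, the other, is two bonds from C2, across C8. The products are sulfur dioxide, holding S6 and its two oxygens, and an open-chain diene with a methylene end at C9, the group on C2, and the methyl on C4.

No structure is optimised anew for either level: the geometries are those of B3LYP-D3(BJ)/def2-SVP; a gap is called only where it is larger than 1.0 kcal/mol; the numbers compared are electronic energies in the gas phase; both members' barriers are counted from the reactant at its lowest located minimum.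

The acetoxymethyl member comes to a barrier of 17.3 kcal/mol at B3LYP/def2-SVP, the 2-furyl member to one of 18.9 kcal/mol; the acetoxymethyl member's is the lower by 1.6 kcal/mol.

At B3LYP-D3(BJ)/def2-SVP the barrier is 16.2 kcal/mol for the acetoxymethyl member and 19.6 kcal/mol for the 2-furyl member: the two lie 3.4 kcal/mol apart, and the acetoxymethyl member has the lower barrier.

The barriers move by -1.1 kcal/mol for the acetoxymethyl member and by +0.7 kcal/mol for the 2-furyl member between B3LYP/def2-SVP and B3LYP-D3(BJ)/def2-SVP; the gap between the two, counted as the 2-furyl member's barrier less the acetoxymethyl member's, changes from +1.6 kcal/mol to +3.4 kcal/mol, by 1.8 kcal/mol.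

For the 397 pairs counted in this class, which 293 reactions make up, the same change of level moves a barrier by 0.7 kcal/mol in the median and a pair's gap by 0.5 kcal/mol, sizes without sign; eight of ten gaps move by 1.1 kcal/mol or less; the order that is called at B3LYP/def2-SVP, in 246 pairs, stands at B3LYP-D3(BJ)/def2-SVP in 192, is turned round in none and is too close to call in 54; this pair is among those counted.

With a further pair of the class in view, carry the gap over from B3LYP/def2-SVP to B3LYP-D3(BJ)/def2-SVP unchanged and allow 1.1 kcal/mol, which covers eight cases of ten; against a gap's 0.5 kcal/mol, a barrier's own median move is 0.7 kcal/mol: more, but not twice as much; the 1.1 kcal/mol comes from the spread of the gaps' moves and says nothing of the error of either level.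

The gap of this pair moves by 1.8 kcal/mol, which lies beyond the 1.1 kcal/mol that covers eight cases of ten; the pair's order holds: the acetoxymethyl member has the lower barrier at B3LYP/def2-SVP and at B3LYP-D3(BJ)/def2-SVP.

How often such an estimate holds was counted on some computed cases of the class; for further cases it may hold less often.

On the same geometries the more reliable ωB97M-V/def2-TZVP gives barriers of 30.7 kcal/mol for the acetoxymethyl member and 33.3 kcal/mol for the 2-furyl member.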